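What does this step cost, and what does its transition state look like: `C[N:9](C)[CH2:1][C:5](N)(N)[OH:7]>>C[N:9](C)[C:5](N)(N)[CH2:1][OH:7]`?

Let us start with what a forecaster had in hand. It saw these two structures and the list of bonds that change, and it saw no number from the calculation. Now read the drawing as it did. On the left, N9, with its two methyl groups, is bonded to the methylene carbon C1. O7 is bonded to C5, and C5 also carries two amino groups. On the right, N9 is bonded to C5 and O7 to C1, while the two amino groups stay on C5. So C5-N9 and C1-O7 form, and C5-O7 and C1-N9 break: two bonds form and two break in this one step.

From there, the forecaster reasoned its way toward a barrier. It pictured a single ring of four atoms, with N9 and O7 each partly bonded to two carbons at once. It reasoned that this arrangement would be a demanding one. The forecaster expected the two amino groups on C5 to push lone-pair density toward that carbon as C5-O7 stretched, and it thought this would ease the loss of oxygen. It expected no such help at C1. The forecaster concluded that the amino groups would ease the barrier and that the step would still be demanding.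

Next came the position of the transition state. The forecaster judged that neither arrangement would be decisively better than the other. It reasoned that the transition state should then lie central, with both partial bonds at C5 stretched. It expected C5-N9 to be a little longer than C5-O7 there, because the nitrogen bond had further to contract.

Now we can turn to the calculation, and we need its conventions in place. The level is ωB97M-V/def2-TZVP//B3LYP-D3(BJ)/def2-SVP in the gas phase and the energies are given in electronic energy, unless something else is named; a barrier is counted from the minimum at the reactant end of the path. For this exchange, the calculation gives a barrier in electronic energy above the minimum at the reactant end of the path at ωB97M-V/def2-TZVP//B3LYP-D3(BJ)/def2-SVP in the gas phase that comes to 85.9 kcal/mol. The blind forecast of 48.0 kcal/mol for the barrier in electronic energy above the minimum at the reactant end of the path at ωB97M-V/def2-TZVP//B3LYP-D3(BJ)/def2-SVP in the gas phase was 37.9 kcal/mol too low. The step as a whole comes with a 7.0 kcal/mol reaction energy in electronic energy between the minima at the two ends of the path at ωB97M-V/def2-TZVP//B3LYP-D3(BJ)/def2-SVP in the gas phase. At this level the two arrangements lie further apart in energy than the forecaster expected, with the reactant the lower.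

Let us go through the geometry bond by bond, beginning at C5. The computed structure has C5-N9 at 2.22 Å at the transition state. The forecast of 2.05 Å for C5-N9 was 0.17 Å too short. On the oxygen side of that carbon, the path opens with C5-O7 at 1.43 Å at the reactant end of the path and reaches C5-O7 at 2.30 Å at the transition state. The forecast of 1.95 Å for C5-O7 was 0.35 Å too short. The guess that C5-N9 would be a little longer than C5-O7 at the transition state did not hold: C5-O7 is the longer.

Now move across to C1. There, the bond to nitrogen opens with C1-N9 at 1.45 Å at the reactant end of the path and reaches C1-N9 at 1.95 Å at the transition state. The bond to oxygen stands at C1-O7 at 1.88 Å and closes with C1-O7 at 1.41 Å at the product end of the path.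

Charges and bond orders let us look inside these lengths. Charges are IAO charges and bond orders are Wiberg bond orders in the IAO basis, at B3LYP-D3(BJ)/def2-SVP. For the migrating oxygen there is O7 with a charge of -0.57 e at the reactant end of the path, next to O7 with a charge of -0.79 e at the transition state. For the migrating nitrogen there is N9 with a charge of -0.24 e at the reactant end of the path, next to N9 with a charge of -0.42 e at the transition state.

How much bonding remains in the ring? Around C5 the calculation finds C5-N9 with a bond order of 0.15 and C5-O7 with a bond order of 0.10. Around C1 there is C1-O7 with a bond order of 0.43 and C1-N9 with a bond order of 0.45.

How far has each bond come? C5-O7 has covered 92% of the way to its product bond order, and C5-N9 has covered 15% of the way to its product bond order. Over at C1, C1-N9 has covered 57% of the way to its product bond order, and C1-O7 has covered 41% of the way to its product bond order.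

The motion that carries the atoms across is a single imaginary frequency of 702i cm-1. Of the stretching of the four forming and breaking bonds in the imaginary mode, C1-N9 makes up 49%, and of the stretching of the four forming and breaking bonds in the imaginary mode, C1-O7 makes up 45%. As for the course of the whole change, along the path the bonds change in one stage, and along the path C5-N9 lags behind C5-O7.

That leaves one question, the position of the transition state. On average the four forming and breaking bonds stand at 51% of their change in bond order at the transition state. The blind forecast that the transition state would be central holds: the transition state is central.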